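Read the groups on the reacting atoms straight off the drawing: `Cl[C:1]#[N+:4][O-:9].CC(=O)/[CH:8]=[CH:5]/N(C)C>>CC(=O)[C@H:8]1[C:1](Cl)=[N:4][O:9][C@@H:5]1N(C)C`. As drawn, from left to right, this step is a 1,3-dipolar cycloaddition of a nitrile oxide to an alkene.

What does C1 carry in `Cl[C:1]#[N+:4][O-:9]`? A chlorine atom, beside its triple bond to N4. N4 holds the formal plus charge, and O9, bonded to N4, holds the formal minus charge. Now turn to the partner, `CC(=O)/[CH:8]=[CH:5]/N(C)C`. Its double bond joins C8 and C5, and the drawing has it trans. What sits on C8? One hydrogen and an acetyl group, bonded through its carbonyl carbon. What sits on C5? One hydrogen and a dimethylamino group, bonded through its nitrogen. You therefore have a carbonyl carbon next to one end of the alkene and an amine nitrogen next to the other.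

Which end meets which atom? The labels tell you: C1 meets C8, and O9 meets C5. Two bonds form, C1-C8 and O9-C5. What becomes of the multiple bonds? C1-N4 drops from a triple to a double bond, and C8-C5 drops to a single bond.

What is new in `CC(=O)[C@H:8]1[C:1](Cl)=[N:4][O:9][C@@H:5]1N(C)C`? A ring of five atoms, closed by those two new bonds, with no formal charges left. C1 now bears its chlorine, C8 and the double bond to N4. O9 now bears N4 and C5. C8 keeps its acetyl group and hydrogen, C5 keeps its dimethylamino group and hydrogen, and both are drawn as stereocentres.

The geometries come from B3LYP-D3(BJ)/def2-SVP; the barriers, electronic energies in the gas phase, count from the complex of the two partners. The two molecules first bind to a complex that lies 8.9 kcal/mol below them at B3LYP-D3(BJ)/def2-SVP; from the separated molecules the saddle point stands at 0.3 kcal/mol: the barriers here count from the complex, where the climb starts. Keep basis-set superposition in mind: with a double-zeta basis, partners that sit close use each other's basis functions, so the complex and the saddle point both come out a few kcal/mol too low relative to the separated molecules. At B3LYP-D3(BJ)/def2-SVP this step's barrier is 9.2 kcal/mol, at B3LYP-D3(BJ)/def2-TZVP 9.9 kcal/mol: a move by +0.7 kcal/mol. Eight of ten of the 1,474 steps of its class computed alike show a move between +0.1 kcal/mol and +1.2 kcal/mol, with a median of +0.7 kcal/mol: this step lies inside that span. For a next step of this class computed alike: add the class's median to the barrier at B3LYP-D3(BJ)/def2-SVP and allow for 0.6 kcal/mol: in eight of ten or more of these steps the sum lay that near the barrier at B3LYP-D3(BJ)/def2-TZVP. For this step the sum is 9.9 kcal/mol and the barrier at B3LYP-D3(BJ)/def2-TZVP 9.9 kcal/mol: 0.0 kcal/mol apart, within the allowance; with nothing added the two barriers lie 0.7 kcal/mol apart; this step is one of the 1,474 steps counted.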